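Notes on this one, groups at the reacting atoms in `[CH:6]#[N+:1][CH2-:9].c1ccc(C[CH:8]=[CH2:2])cc1>>c1ccc(C[C@@H:8]2[CH2:9][N:1]=[CH:6][CH2:2]2)cc1`: C8 carries a benzyl group and one hydrogen, C2 beside it is a bare methylene end, C6 is a terminal carbon with one hydrogen, and C9 is a methylene end. As drawn, from left to right, this step is a 1,3-dipolar cycloaddition of a nitrile ylide to an alkene. The ylide is a three-atom chain, C6, N1, C9, with a carbon-nitrogen triple bond at the C6 end, a formal plus on N1 and a formal minus on C9. The alkene is terminal, its double bond joining C8 and C2. Two bonds form: C6-C2 and C9-C8. C2-C8 drops to a single bond. The carbon-nitrogen triple bond of the ylide appears as a carbon-nitrogen double bond in the product, which carries no formal charges. The new ring has five atoms: C8, C9, N1, C6, C2. The benzyl group ends up on C8, and C2 is a ring methylene. C8 is drawn as a stereocentre with one defined configuration. Every structure stays as optimised in the gas phase; a solvent model changes the energy alone; each barrier stands above the separated molecules; the level is B3LYP-D3(BJ)/def2-SVP throughout, and the kind of energy is electronic. This step has a barrier of 5.8 kcal/mol in the gas phase and one of 7.9 kcal/mol in a conductor-like polarizable continuum model of acetonitrile, and the shift is +2.1 kcal/mol. Among the steps counted for the class, 166 in all, this change of medium moves the barrier by +1.8 kcal/mol in the median; +0.8 kcal/mol to +2.7 kcal/mol covers eight of ten steps; this step belongs to those counted and lies within that span. With a further step of the class in view, to get the barrier in the conductor-like model of acetonitrile, add 1.8 kcal/mol to the one in the gas phase, plus or minus 1.0 kcal/mol, the span's greatest distance from the median; such a margin leaves the continuum model's own error aside; at 1.0 kcal/mol the margin is over half of the median's 1.8 kcal/mol: the rule says which way the barrier shifts rather than how far. Carried out on this step, the rule gives 5.8 kcal/mol plus 1.8 kcal/mol, that is 7.6 kcal/mol, and the calculation in the conductor-like model of acetonitrile has 7.9 kcal/mol; the two lie 0.3 kcal/mol apart, inside the margin; without the 1.8 kcal/mol of the rule the gap is 2.1 kcal/mol.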